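Question: how high is the barrier, and what does the transition state look like, when `N[CH:1]=[O:5]` and `[H]/N=[CH:8]\[O:7]N` combine to `[H]/N=C\OC(N)ON`?

The forecaster could see the two drawn reactants, the drawn product, the list of bonds that change, and the level and medium of the calculation. It could see no energy, no length and no bond order. To fix the names, partner A is `N[CH:1]=[O:5]`, which bears C1 and O5, and partner B is `[H]/N=[CH:8]\[O:7]N`, which bears O7 and C8. Read off the structures, O7-C1 forms and C8-O5 forms, while C8-O7 breaks. The carbonyl bond C1-O5 drops to a single bond. In the product C1 carries four single bonds: to its hydrogen, to the amino group, to O5 and to O7. The four reacting atoms C1, O5, C8 and O7 close a ring of four atoms at the transition state.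

The forecaster reasoned that the orbitals in so small a ring could not align well, so that the barrier should be large. It thought that several groups would help. The imine nitrogen was expected to take up the electron density arriving at C8. The forecaster judged O7 a decent leaving group, since the neighbouring amino nitrogen should weaken its bond to carbon. The amino group on C1 was expected to push electron density onto O5 and make it a better nucleophile toward C8. The forecaster concluded that these aids would bring the barrier below that of a bare four-centre exchange, but that the tightness of the ring and the lost conjugation of the amide would keep it from going further. As all the changes would happen in one rather symmetric ring, the forecaster expected a transition state midway along the path. The forming C8-O5 and the breaking C8-O7 were expected to be stretched to about the same length.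

Now the geometry of the saddle point. The optimised structure has a single imaginary frequency of 628i cm-1, and the path has a single stage. On the forming side of C8, it shows C8-O5 at 1.77 Å at the transition state, to be set against C8-O5 at 1.36 Å at the product end of the path. The blind forecast of 1.90 Å for C8-O5 at the transition state was 0.13 Å too long, which counts as a hit. On the breaking side, the calculation finds C8-O7 at 1.87 Å, starting from C8-O7 at 1.37 Å at the reactant end of the path. For this second length, the blind forecast of 1.92 Å for C8-O7 at the transition state was 0.05 Å too long, which counts as a hit. The remaining new bond of the ring appears with O7-C1 at 1.81 Å.

How far has each bond come? For what comes next, by bond order is meant the Wiberg bond order in the IAO basis, by charge the IAO charge, at B3LYP-D3(BJ)/def2-SVP. Among the forming bonds, O7-C1 has covered 47% of the way to its product bond order at the transition state, and C8-O5 has covered 43% of the way to its product bond order. For the breaking bond, C8-O7 has covered 62% of the way to its product bond order. The carbonyl bond keeps a C1-O5 bond order of 1.24. Over the ring, on average the three forming and breaking bonds stand at 51% of their change in bond order, and the saddle point has a synchronicity of 0.89 at the transition state. As to its place along the path, the blind forecast that the transition state would be central holds: the saddle point is central.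

What remains is the height. By convention, energies are given in electronic energy at ωB97M-V/def2-TZVP//B3LYP-D3(BJ)/def2-SVP in the gas phase, unless something else is named, and a barrier is counted from the separated molecules. In the split into distortion and interaction, the 14.0 kcal/mol of electronic energy to distort partner A, the 48.1 kcal/mol of electronic energy to distort partner B and the electronic interaction energy of -6.8 kcal/mol between them add up to the barrier of 55.3 kcal/mol in electronic energy above the separated molecules at B3LYP-D3(BJ)/def2-SVP in the gas phase. With the single-point energy on the same geometry, the climb comes out as a barrier of 58.8 kcal/mol in electronic energy above the separated molecules at ωB97M-V/def2-TZVP//B3LYP-D3(BJ)/def2-SVP in the gas phase. Set against this number, the blind forecast of 38.0 kcal/mol for the barrier in electronic energy above the separated molecules at ωB97M-V/def2-TZVP//B3LYP-D3(BJ)/def2-SVP in the gas phase was 20.8 kcal/mol too low.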